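How high is the barrier in this step, and what do its two changing bonds look like at the transition state? The reaction as drawn is `c1(n(c[n:3]cc1)C[C@@]1(C[C@H]2[C@@H](O1)CCCN2)O)=O.C(=C)[CH2:1][Br:5]>>C1CN[C@@H]2[C@@H](O[C@](C2)(O)Cn2c(=O)cc[n+:3]([CH2:1]C=C)c2)C1.[Br-:5]`. The change drawn is an SN2 attack on an alkyl halide by the ring nitrogen of a pyridine-type heteroarene.

Begin with the substrate. Its six-membered ring holds two nitrogen atoms and a carbonyl group. N3 carries no substituent; the other ring nitrogen carries a methylene link to a fused bicycle with a secondary amine and a hydroxyl group. One ring carbon stands between the two nitrogens. C1 of the allyl bromide bears Br5, two hydrogens and the vinyl group. In the product N3 carries the allyl group and a formal positive charge, and bromide stands apart as an anion. So N3-C1 forms and C1-Br5 breaks. The amine nitrogen and the hydroxyl group take no part in the bonds that change.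

What has to be known next is how each of these two bonds looks at the transition state. Take the breaking bond: the calculation gives C1-Br5 at 1.96 Å at the reactant end, and a C1-Br5 distance of 2.61 Å at the saddle point. For the forming bond, the optimised structures give N3-C1 at 1.91 Å at the saddle point, and an N3-C1 distance of 1.48 Å in the path's last minimum. How much of each bond is present in that one picture? Here GFN2-xTB provided the Wiberg bond orders and the charges. The computed structure carries a bond order of 0.38 for N3-C1 at the saddle point and a bond order of 0.42 for C1-Br5.

Does the nitrogen approach C1 opposite bromine, or off to one side? The three atoms stand with N3-C1-Br5 at 161° at the saddle point. Which partner supplies the electrons for the new bond? The substrate has given up charge at the transition state, and the allyl bromide has taken up charge at the saddle point.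

One question remains: how high is the step? The origin of both energies and geometries is OrbMol v2, a neural network potential. Gas-phase free energy (298 K, 1 atm, Grimme's treatment of low modes) is meant, counted from the complex of both partners, unless noted. In the calculation, this step has a barrier of 34.5 kcal/mol. The barrier is that of one initial conformer. The potential approximates ωB97M-V in def2-TZVPD.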